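An amino group sits on a reacting carbon in each partner of the step `N[CH:7]=[CH2:8].C#[C:9][NH2:1]>>C#[C:9][CH2:8][CH:7](N)[NH2:1]`. The steps classed with this one are steps that start from two molecules, taken from a public data set and computed anew; they share one pattern of bonds with it: a carbon-carbon bond forms, a carbon-nitrogen bond forms, a carbon-nitrogen bond breaks and a carbon-carbon double bond becomes a single bond. The sorting looks at the changing bonds and at which of them share an atom, at nothing beyond in the molecules; the members hold up to 10 non-hydrogen atoms. One partner, `[CH2:8]=[CH:7]N`, is aminoethene: C7 carries an amino group and one hydrogen and is double-bonded to C8, an unsubstituted methylene end. The other partner, `C#[C:9][NH2:1]`, is ethynamine: C9 is one end of a carbon-carbon triple bond and bears N1 as its one substituent, and the other alkyne carbon carries a hydrogen. N1 bears two hydrogens. Both partners are neutral, and neither holds a ring as drawn. C8-C9 forms between the methylene end and the substituted alkyne carbon. C7-N1 forms at the carbon that already bears an amino group, and N1-C9 breaks. C7-C8 drops to a single bond. At the saddle point, C7, C8, C9 and N1 make up a ring of four reacting atoms. In the product, `C#[C:9][CH2:8][CH:7](N)[NH2:1]`, C7 bears two amino groups and one hydrogen, and C8 is a methylene group that carries the ethynyl group through C9. Gas phase, electronic energies, barriers from the separated molecules; the geometries come from B3LYP-D3(BJ)/def2-SVP. +4.0 kcal/mol: by so much this step's barrier moves from B3LYP-D3(BJ)/def2-SVP, 35.6 kcal/mol, to ωB97M-V/def2-TZVP, 39.6 kcal/mol. In its class, 217 steps computed alike, the same change comes to +3.7 kcal/mol in the median and to between +2.1 kcal/mol and +5.5 kcal/mol in eight of ten: this step lies inside that span. For a next step of this class computed alike, add the class's median to its barrier at B3LYP-D3(BJ)/def2-SVP and allow 1.8 kcal/mol either way for the barrier at ωB97M-V/def2-TZVP: eight of ten or more of the counted steps lay inside. Left as it stands, this step's 35.6 kcal/mol at B3LYP-D3(BJ)/def2-SVP lies 4.0 kcal/mol from its barrier at ωB97M-V/def2-TZVP; once the median is added the distance is 0.3 kcal/mol (the sum: 39.3 kcal/mol): within the allowance. This step is itself among the 217 steps counted.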